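Could you take me through `N#Cc1cccc([C:4]2=[CH:2][CH2:1][O:7][S@@:8](=O)[CH2:3]2)c1>>N#Cc1cccc([C:4]([CH:2]=[CH2:1])=[CH2:3])c1.O=[S:8]=[O:7]`: which bonds change, what sits on the reacting atoms, and what barrier does the step have?

Two bonds have to break, C3-S8 and C1-O7; every other change sits on a bond that is already drawn. The step drawn here, read from left to right, is a retro-hetero-Diels-Alder loss of sulfur dioxide from a sultine to a diene.

The reactant is a six-membered ring, and going round it we meet C4, C2, C1, O7, S8 and C3. C4 and C2 share the ring's one carbon-carbon double bond. C2 bears one hydrogen, and C1 is a methylene group between C2 and O7. O7 is the ring oxygen, singly bonded to S8. S8 is a stereocentre as drawn: it bears an oxo oxygen outside the ring, and its remaining neighbour is C3. C3 is a further methylene group, linking S8 to C4. C4 carries the aryl substituent, a benzene ring with a cyano group meta to the point of attachment.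

With C3-S8 and C1-O7 broken, the ring opens and splits into two molecules. C3-C4 rises to a double bond and C2-C1 rises to a double bond, while C4-C2 drops to a single bond. The diene has C3 and C1 as its terminal methylene ends, and C4 holds the aryl group. O7-S8 rises to a double bond, and S8 departs with O7 and its oxo oxygen as sulfur dioxide.

The two barriers told here count from the reactant at its lowest located minimum; in this class one molecule passes through the saddle point; all at B3LYP-D3(BJ)/def2-SVP in the gas phase, the geometries and harmonic frequencies too. The zero-point energy is the vibrational energy left at absolute zero; the saddle point's share less the starting point's is added to the electronic barrier. A correction of -1.7 kcal/mol leads from this step's barrier of 18.9 kcal/mol in electronic energy to 17.2 kcal/mol with zero-point energy. Counted over 324 of the class's steps, the correction has a median of -1.7 kcal/mol; the middle four fifths reach from -1.9 kcal/mol to -1.5 kcal/mol; the step told here lies inside that range. The rule to carry over: electronic barrier less 1.7 kcal/mol gives the barrier with zero-point energy, within 0.2 kcal/mol for at least four in five counted steps. Applied here the rule yields 17.2 kcal/mol, the calculation 17.2 kcal/mol; that leaves 0.0 kcal/mol, which is inside the margin.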